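`Cc1ccc(/[CH:4]=[CH:1]/[CH:5]=[CH:9]\[CH:8]=[CH2:7])cc1`

Student: How far does the barrier of this ring closure depend on the level at which it is evaluated?

Begin with the bonds themselves. Only C7-C4 forms, and it joins the two ends of the open chain in `Cc1ccc(/[CH:4]=[CH:1]/[CH:5]=[CH:9]\[CH:8]=[CH2:7])cc1`. C4 is the carbon that bears the tolyl ring, and C7 is the terminal methylene carbon at the other end of the chain. Between them lie C1, C5, C9 and C8, so the new bond closes a ring of six carbons in `Cc1ccc([C@H:4]2[CH2:7][CH:8]=[CH:9][CH:5]=[CH:1]2)cc1`. The other changes are read off the drawings in turn. C7-C8 drops to a single bond. C8-C9 rises to a double bond. C9-C5 drops to a single bond. C5-C1 rises to a double bond. C1-C4 drops to a single bond. The three double bonds of the chain become two in the ring, and no atom leaves the molecule.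

How high is the saddle point of this step, and how does the number differ from one level to another? A convention comes before any energy: the level is B3LYP-D3(BJ)/def2-SVP in the gas phase and the energies are given in electronic energy, unless something else is named; a barrier is counted from the reactant at its lowest located minimum. The saddle point and the minima on both sides were optimised at that level, and every other level named below is a single point on those structures.

For the closure at the geometry's own level, the calculation finds a barrier in electronic energy above the reactant at its lowest located minimum at B3LYP-D3(BJ)/def2-SVP in the gas phase that comes to 28.3 kcal/mol. The product side enters with a reaction energy of -9.7 kcal/mol in electronic energy between the separate, relaxed molecules of the two sides at B3LYP-D3(BJ)/def2-SVP in the gas phase.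

What happens when the same method name is kept and only the basis set is exchanged? The step then has a barrier in electronic energy above the reactant at its lowest located minimum at B3LYP-D3(BJ)/def2-TZVP//B3LYP-D3(BJ)/def2-SVP in the gas phase that comes to 28.8 kcal/mol. As for the shift, going from B3LYP-D3(BJ)/def2-SVP to B3LYP-D3(BJ)/def2-TZVP//B3LYP-D3(BJ)/def2-SVP, in electronic energy in the gas phase, moves the barrier, counted from the reactant at its lowest located minimum, by 0.5 kcal/mol, which counts as about the same.

Next come the two levels that share a second method name. With the first of them the computed result is a barrier in electronic energy above the reactant at its lowest located minimum at ωB97X-D/def2-SVP//B3LYP-D3(BJ)/def2-SVP in the gas phase that comes to 28.9 kcal/mol, and going from B3LYP-D3(BJ)/def2-SVP to ωB97X-D/def2-SVP//B3LYP-D3(BJ)/def2-SVP, in electronic energy in the gas phase, moves the barrier, counted from the reactant at its lowest located minimum, by 0.7 kcal/mol, which counts as about the same. Its partner yields a barrier in electronic energy above the reactant at its lowest located minimum at ωB97X-D/def2-TZVP//B3LYP-D3(BJ)/def2-SVP in the gas phase that comes to 30.0 kcal/mol. Against the starting level, going from B3LYP-D3(BJ)/def2-SVP to ωB97X-D/def2-TZVP//B3LYP-D3(BJ)/def2-SVP, in electronic energy in the gas phase, raises the barrier, counted from the reactant at its lowest located minimum, by 1.7 kcal/mol.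

One level remains. It assigns the step a barrier in electronic energy above the reactant at its lowest located minimum at ωB97M-V/def2-TZVP//B3LYP-D3(BJ)/def2-SVP in the gas phase that comes to 29.4 kcal/mol. Here going from B3LYP-D3(BJ)/def2-SVP to ωB97M-V/def2-TZVP//B3LYP-D3(BJ)/def2-SVP, in electronic energy in the gas phase, raises the barrier, counted from the reactant at its lowest located minimum, by 1.1 kcal/mol.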